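Question: for the addition of `CNN(C)C` to `C=N` that gives `CNCNN(C)C`, what did a forecast made from the structures alone say about the barrier, the two new bonds and the position of the transition state, and what does the calculation say on each item?

The forecaster could see the drawn structures, the list of bonds that change, and the method and medium that were to be used. It could see no energy, no length and no bond order. The labelled reaction is `[NH:5]=[CH2:2].CN(C)[NH:4][CH3:7]>>CN(C)[NH:4][CH2:2][NH:5][CH3:7]`. In the reactants, N4 carries a hydrogen, the methyl carbon C7 and the dimethylamino nitrogen, while C2 and N5 share the double bond of the imine. In the product, C2 stands between N4 and N5, and the methyl carbon C7 is bonded to N5. Between the two drawings C2-N4 forms, C7-N5 forms and C7-N4 breaks, and C2-N5 drops to a single bond. The reacting atoms C2, N4, C7 and N5 make up a ring of four atoms at the transition state.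

On the barrier, the forecaster reasoned that the migrating group is a saturated carbon that would have to become five-coordinate between N4 and N5. It reasoned that a ring of four atoms could not let these three atoms stand in a line, and that this angular penalty would come on top of the cost of stretching a carbon-nitrogen single bond. The forecaster thought that the dimethylamino group should make N4 a somewhat better nucleophile and that the lone pair on N5 should help to receive the methyl group. Neither effect was expected to remove the geometric penalty, so a costly methyl shift was expected.

On the position, the forecaster argued that one pi bond and one sigma bond would be exchanged for two sigma bonds. It expected an energy release too small to pull the transition state toward either side. With making and breaking thought to be balanced, the forecaster concluded that the transition state should be central.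

On the lengths, the forecaster expected C2-N4 to be fairly advanced, since it thought that a good nucleophile would be meeting a trigonal carbon. It expected C7-N5 to be the longer of the two new bonds, since that bond would form at the five-coordinate carbon.

The energies are electronic energies at B3LYP-D3/TZVP in the gas phase, each side as the set optimised it, each molecule on its own: the energies and the saddle point come from the RGD1 data set, which assigned the saddle point to this reaction with a trained classifier and reports no path followed from it at a DFT level. Ours are the bond orders (Wiberg, IAO basis) and the IAO charges, at B3LYP-D3(BJ)/def2-SVP on the set's geometries.

The geometry comes before the energies. The optimised saddle point has C2-N4 at 1.52 Å at the transition state. The forecast of 1.95 Å for C2-N4 was 0.43 Å too long. The other new bond, from the methyl carbon to the imine nitrogen, appears as C7-N5 at 2.36 Å. For this distance, the forecast of 2.05 Å for C7-N5 was 0.31 Å too short. The bond that breaks is found as C7-N4 at 2.07 Å.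

The bond orders describe the same picture. They show C2-N4 with a bond order of 0.88 and C7-N5 with a bond order of 0.46. The breaking bond appears as C7-N4 with a bond order of 0.43, and the former double bond as C2-N5 with a bond order of 1.16. As shares of each bond's change between reactant and product: C2-N4 stands at 88% of its change in bond order, and C7-N5 stands at 45% of its change in bond order. For the bond that breaks, C7-N4 stands at 59% of its change in bond order. The three forming and breaking bonds have made 64% of their change in bond order on average. On where that places the saddle point, the blind forecast that the transition state would be central does not hold: this is a late transition state.

Now the energies. For the reaction from the two reactants to the product, the calculation gives a -18.3 kcal/mol reaction energy. The back reaction has a reverse barrier above the product that comes to 86.6 kcal/mol. In the forward direction the four-atom ring costs a barrier of 68.3 kcal/mol above the separate reactants. The blind forecast of 58.0 kcal/mol for the barrier was 10.3 kcal/mol too low.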